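Two partners meet in this step, and the reaction as drawn is `C/[N+:9]([CH2-:2])=[CH:1]/C.c1ccc(C[C:5]#[CH:3])nc1>>C[N:9]1[CH2:2][CH:3]=[C:5](Cc2ccccn2)[C@@H:1]1C`. The ylide `[CH2-:2]/[N+:9](C)=[CH:1]\C` is the same in both members. Its nitrogen N9 carries a methyl group, its end C2 is an unsubstituted methylene, and its other end C1 carries a methyl group and one hydrogen. The alkyne of the 2-pyridyl member is `[CH:3]#[C:5]Cc1ccccn1`, and that of the methoxymethyl member is `[CH:3]#[C:5]CCOC`. Both alkynes are terminal: C3 carries a hydrogen, and C5 carries a methylene group.

What has been changed? That methylene carries a 2-pyridyl ring in one member and a methoxymethyl group in the other. The varied group stands on no reacting atom; it sits one atom away from C5.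

Which bonds change? Two bonds form, C1-C5 and C2-C3. C1-N9 drops to a single bond, and the triple bond C5-C3 becomes a double bond. The products are `C[C@H]1C(Cc2ccccn2)=CCN1C` and `COCCC1=CCN(C)[C@@H]1C`, each with a five-membered ring.

What should the change do? The forecaster reasoned that a saturated carbon between group and triple bond would leave the two alkynes nearly equivalent electronically. The forecaster reasoned that the remaining difference would lie in weak contacts at the transition state. It reasoned that the pyridyl ring could bring its nitrogen lone pair close to the approaching ylide. The ether chain was thought to be a less polarizable group with fewer contacts. The forecaster concluded that the 2-pyridyl member would have the lower barrier, and it guessed a figure for the gap.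

The setting, unless another is named: electronic energy, ωB97M-V/def2-TZVP//B3LYP-D3(BJ)/def2-SVP, the gas phase, with a barrier measured from the separated molecules. The blind forecast that the 2-pyridyl member would have the lower barrier holds: the barrier in electronic energy above the separated molecules at ωB97M-V/def2-TZVP//B3LYP-D3(BJ)/def2-SVP in the gas phase for the 2-pyridyl member, 1.1 kcal/mol, is lower than that for the methoxymethyl member, 2.2 kcal/mol. In the calculation, the barrier in electronic energy above the separated molecules at ωB97M-V/def2-TZVP//B3LYP-D3(BJ)/def2-SVP in the gas phase of the 2-pyridyl member lies 1.1 kcal/mol below that of the methoxymethyl member. The blind forecast of 1.5 kcal/mol for the gap by which the 2-pyridyl member would lie below the other, both barriers taken in electronic energy above the separated molecules at ωB97M-V/def2-TZVP//B3LYP-D3(BJ)/def2-SVP in the gas phase, came out 0.4 kcal/mol too large, which counts as a hit.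

Now the transition states. The bond orders are of Wiberg's kind, in the IAO basis, at B3LYP-D3(BJ)/def2-SVP. C5 carries the methylene that bears the varied group. The bond to ask about next is C1-C5, and then C2-C3. C2-C3 and C1-C5 are about equally far along at the transition state of the 2-pyridyl member, and at the transition state of the methoxymethyl member, C2-C3 and C1-C5 are about equally far along.

How do the two members compare in progress and evenness? The two members are about the same in the mean share of their change in bond order that the two forming bonds have made, the share of its change in bond order that C1-C5 has made, the share of its change in bond order that C2-C3 has made and the synchronicity, all at the transition state.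

Where on the path does each saddle point stand? The transition state is early in both members.

And where does the step end, once the ring has closed? The reaction energy in electronic energy between the separate, relaxed molecules of the two sides at ωB97M-V/def2-TZVP//B3LYP-D3(BJ)/def2-SVP in the gas phase for the methoxymethyl member, -85.1 kcal/mol, and that for the 2-pyridyl member, -85.9 kcal/mol, are about the same.

One comparison remains: the barrier in electronic energy above the separated molecules at B3LYP-D3(BJ)/def2-SVP in the gas phase for the 2-pyridyl member, -2.2 kcal/mol, is lower than that for the methoxymethyl member, -0.4 kcal/mol.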